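Look first at what sits on the reacting atoms. On the left stands the nitrile imine `[CH:2]#[N+:3][NH-:8]`. Its end carbon C2 carries one hydrogen, its end nitrogen N8 carries one hydrogen and the negative charge, and the middle nitrogen N3, with the positive charge, carries nothing beyond its two neighbours. Its partner is the ring alkene `C1CC[C:9](C2OCCO2)=[CH:6]C1`. The carbon ring of this alkene has six atoms. C9 carries a cyclic acetal group, whose central carbon sits between two oxygens, and C6 carries one hydrogen. On the right stands `C1CC[C@@:9]2(C3OCCO3)[CH:2]=[N:3][NH:8][C@H:6]2C1`. Its new ring has five atoms, two of them nitrogen, and it shares one edge with the carbon ring.

As drawn, from left to right, this step is a 1,3-dipolar cycloaddition of a nitrile imine to an alkene.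

Two bonds form: C2-C9 and N8-C6. Each joins an end of the nitrile imine to a carbon of the alkene. C9-C6 drops to a single bond, and C2-N3 is drawn triple on the left and double on the right. C9 then has four carbon neighbours, one of them the acetal carbon, and C6 has N8 as a neighbour. Three things are open: the height of the climb, the place of the transition state, and how far the forming bonds have come there.

For the numbers that come, unless the sentence names something else, read every energy as electronic energy at B3LYP-D3(BJ)/def2-SVP in the gas phase and every barrier as measured from the complex of the two partners. For the bonds, the bond orders are of Wiberg's kind, in the IAO basis and the charges are IAO charges. Two gaps are worth watching from here, C2 to C9 and N8 to C6. Look at those four atoms: the point at 3% of the stretch of the path in which the bonds change has an electronic energy at B3LYP-D3(BJ)/def2-SVP in the gas phase of 10.4 kcal/mol above the complex of the two partners, with 2.63 Å for C2-C9 (bond order 0.06), 2.67 Å for N8-C6 (0.06).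

Where does the transition state lie? The transition state lies at 32% of the stretch of the path in which the bonds change. How high is the barrier? The climb comes out as a 15.5 kcal/mol barrier at B3LYP-D3(BJ)/def2-SVP in the gas phase, in electronic energy, above the complex of the two partners. A second level of theory gives a 16.4 kcal/mol barrier at ωB97M-V/def2-TZVP//B3LYP-D3(BJ)/def2-SVP in the gas phase, in electronic energy, above the complex of the two partners. How far have the two forming bonds come at the transition state? At the transition state the two forming bonds stand, on average, at 26% of their change in bond order; under 40% counts as early and over 60% as late, so it is early; the per cent of the stretch measures something else, the place on the way. In the calculation, the path has a single stage.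

Back to C2, C9, N8 and C6 once more: the point at 99% of the stretch of the path in which the bonds change has an electronic energy at B3LYP-D3(BJ)/def2-SVP in the gas phase of 35.5 kcal/mol below the complex of the two partners, with 1.56 Å for C2-C9 (bond order 0.95), 1.70 Å for N8-C6 (0.89).

At 99% of that stretch the path is not yet at its end: the energy there lies 12.9 kcal/mol above the minimum at the product end of the path. The whole step has a -48.4 kcal/mol reaction energy at B3LYP-D3(BJ)/def2-SVP in the gas phase, in electronic energy, between the minima at the two ends of the path.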